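`C1C[N+:7]([O-:3])=[CH:2]C1.CC(=O)OC[C:6]#[C:8]C`

Notes to self on one saddle point and the several barriers it can be given. In the five-membered ring of the first partner, C2 carries one hydrogen and is double-bonded to N7. N7 carries O3, with a formal plus on N7 and a formal minus on O3. Each end of this unit has a methylene group of the ring beside it. In the second partner, C6 and C8 share a triple bond: C8 carries a methyl group, and C6 carries a methylene group that leads on to the oxygen of an ester group.

The step as drawn: `C1C[N+:7]([O-:3])=[CH:2]C1.CC(=O)OC[C:6]#[C:8]C>>CC(=O)OC[C:6]1=[C:8](C)[O:3][N:7]2CCC[C@H:2]21`.

As drawn, from left to right, this step is a 1,3-dipolar cycloaddition of a nitrone to an alkyne.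

Reading the two sides against each other: C2-C6 forms and O3-C8 forms, and a new ring of five atoms closes. C2-N7 drops to a single bond. C6-C8 is drawn triple on the left and double on the right. The methyl group ends up on the carbon bonded to O3, the ester arm on the carbon bonded to C2.

Open questions. How high is the barrier of this step? Counted from where? How far does the number move when the geometries stay and the level changes?

Convention for these notes: the level is ωB97M-V/def2-TZVP//B3LYP-D3(BJ)/def2-SVP in the gas phase, the energies are given in electronic energy and a barrier is counted from the separated molecules, unless something else is named. The calculation finds a barrier of 11.2 kcal/mol at ωB97M-V/def2-TZVP//B3LYP-D3(BJ)/def2-SVP in the gas phase, in electronic energy, above the separated molecules.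

The two partners also form a complex, and that minimum at the reactant end of the path offers a second zero. The same saddle point has a barrier of 20.3 kcal/mol at ωB97M-V/def2-TZVP//B3LYP-D3(BJ)/def2-SVP in the gas phase, in electronic energy, above the complex of the two partners.

Now the gap between the two zeros, taken at the level of the geometries. Counted from the complex of the two partners the barrier in electronic energy at B3LYP-D3(BJ)/def2-SVP in the gas phase is 12.2 kcal/mol higher than counted from the separated molecules. One caution: in a basis of this size each partner borrows the other's basis functions once the two are close, which lowers the complex and the transition state by a few kcal/mol against the separated molecules (basis-set superposition).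

Next axis: same geometries, other levels. In the calculation, the barrier in electronic energy above the separated molecules in the gas phase, always with the saddle point and the minima on both sides as optimised at B3LYP-D3(BJ)/def2-SVP, comes to 5.7 kcal/mol at B3LYP-D3(BJ)/def2-SVP, 14.9 kcal/mol at B3LYP/6-31G(d), 10.0 kcal/mol at PBE0-D3(BJ)/def2-TZVP, 14.0 kcal/mol at ωB97X-D/def2-TZVP and 11.2 kcal/mol at ωB97M-V/def2-TZVP.

Take the level of the geometries as the reference for each shift. Going from B3LYP-D3(BJ)/def2-SVP to B3LYP/6-31G(d)//B3LYP-D3(BJ)/def2-SVP, in electronic energy in the gas phase, raises the barrier, counted from the separated molecules, by 9.2 kcal/mol. Next, going from B3LYP-D3(BJ)/def2-SVP to PBE0-D3(BJ)/def2-TZVP//B3LYP-D3(BJ)/def2-SVP, in electronic energy in the gas phase, raises the barrier, counted from the separated molecules, by 4.3 kcal/mol. And going from B3LYP-D3(BJ)/def2-SVP to ωB97X-D/def2-TZVP//B3LYP-D3(BJ)/def2-SVP, in electronic energy in the gas phase, raises the barrier, counted from the separated molecules, by 8.3 kcal/mol.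

Last question: where does the step lead? The path ends with a reaction energy of -43.5 kcal/mol at ωB97M-V/def2-TZVP//B3LYP-D3(BJ)/def2-SVP in the gas phase, in electronic energy, between the minima at the two ends of the path. The geometry's own level has a reaction energy of -40.3 kcal/mol at B3LYP-D3(BJ)/def2-SVP in the gas phase, in electronic energy, between the minima at the two ends of the path.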